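One bond has to be made and one broken in `COC(=O)C[S@@:4]([CH2:1][C:6](C)=[CH2:2])=[N:5]C(C)=O>>COC(=O)C[S:4][N:5](C(C)=O)[CH2:2][C:6](C)=[CH2:1]`: C2-N5 forms and C1-S4 breaks. As drawn, from left to right, this step is a [2,3] rearrangement of an allyl sulfilimine to an N-allyl sulfenamide. In the reactant, S4 carries three neighbours: the methylene group of the ester side chain, the allylic carbon C1, and N5, which bears the acetyl group. The new bond joins N5 to the terminal methylene carbon C2 at the other end of the allyl unit, while C1 leaves sulfur and becomes the terminal methylene carbon of the product. C6, with its methyl group, stays in the middle of the three-carbon unit. As drawn, C6-C1 rises to a double bond and C2-C6 drops to a single bond. The sulfur-nitrogen bond, drawn double in the reactant, is drawn single in the product; S4 keeps the ester side chain and N5 keeps the acetyl group.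

The saddle point and the minima on both sides were optimised at B3LYP-D3(BJ)/def2-SVP, and every other level here is a single point on those geometries. How high is the saddle point above the reactant, and where does the product lie? How far do these numbers differ when the same structures are taken to other levels?

Unless something else is named, an energy here is an electronic energy at B3LYP-D3(BJ)/def2-SVP in the gas phase and a barrier is counted from the reactant at its lowest located minimum. The calculation places the saddle point at a barrier of 17.7 kcal/mol in electronic energy above the reactant at its lowest located minimum at B3LYP-D3(BJ)/def2-SVP in the gas phase. The whole step comes with a -28.0 kcal/mol reaction energy in electronic energy between the reactant and the product, each at its lowest located minimum at B3LYP-D3(BJ)/def2-SVP in the gas phase.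

The first single point keeps the basis set of the geometry's level and yields a barrier of 18.0 kcal/mol in electronic energy above the reactant at its lowest located minimum at B3LYP/def2-SVP//B3LYP-D3(BJ)/def2-SVP in the gas phase. For the whole step, the same single point yields a -28.4 kcal/mol reaction energy in electronic energy between the reactant and the product, each at its lowest located minimum at B3LYP/def2-SVP//B3LYP-D3(BJ)/def2-SVP in the gas phase. Going from B3LYP-D3(BJ)/def2-SVP to B3LYP/def2-SVP//B3LYP-D3(BJ)/def2-SVP, in electronic energy in the gas phase, moves the barrier, counted from the reactant at its lowest located minimum, by 0.3 kcal/mol: the two values count as about the same.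

The second single point changes functional and basis set alike and yields a barrier of 23.6 kcal/mol in electronic energy above the reactant at its lowest located minimum at ωB97X-D/6-311+G(d,p)//B3LYP-D3(BJ)/def2-SVP in the gas phase. Its figure for the whole step is a -26.1 kcal/mol reaction energy in electronic energy between the reactant and the product, each at its lowest located minimum at ωB97X-D/6-311+G(d,p)//B3LYP-D3(BJ)/def2-SVP in the gas phase. Going from B3LYP-D3(BJ)/def2-SVP to ωB97X-D/6-311+G(d,p)//B3LYP-D3(BJ)/def2-SVP, in electronic energy in the gas phase, raises the barrier, counted from the reactant at its lowest located minimum, by 5.9 kcal/mol.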